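In `CCC[C:4]1=[CH:2][O:8][C:5]1(C)C>>CCC[C:4]([CH:2]=[O:8])=[C:5](C)C`, how far has O8-C5 stretched at the transition state, and how high is the barrier to reach it?

The answer starts from the drawing. The reactant holds a four-membered ring of three carbons and one oxygen. C2 carries one hydrogen and a double bond to C4, C4 carries the propyl chain, and C5 carries two methyl groups and the ring oxygen O8. The step drawn here, read from left to right, is a four-electron ring opening of a 2H-oxete. One bond breaks, O8-C5, and no bond forms. The drawing also moves the others: O8-C2 rises to a double bond, C4-C5 rises to a double bond, and C2-C4 drops to a single bond. The product has no ring, and O8 is bonded to C2 alone.

The bond orders are of Wiberg's kind, in the IAO basis and the charges are IAO charges, at B3LYP-D3(BJ)/def2-SVP. Open questions follow from the drawing. How long is the breaking bond at the saddle point? How far have the ring bonds moved there? Does charge gather on O8 as the ring opens?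

The optimised structures have O8-C5 measuring 1.49 Å at the reactant end of the path and O8-C5 measuring 2.07 Å at the transition state. The same saddle point carries an O8-C5 bond order of 0.43, and O8-C5 has made 56% of its change in bond order. Around the ring, the structure shows an O8-C2 bond order of 1.38, a C4-C5 bond order of 1.17 and a C2-C4 bond order of 1.50. At the oxygen end of the breaking bond, the calculation has O8 with a charge of -0.39 e at the reactant end of the path and O8 with a charge of -0.48 e at the transition state. At the carbon end, it has C5 with a charge of 0.25 e at the reactant end of the path and C5 with a charge of 0.26 e at the transition state. This is a central transition state, and along the path the bonds change in one stage.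

That leaves the height of the step. Energies are given in electronic energy with zero-point energy at ωB97M-V/def2-TZVP//B3LYP-D3(BJ)/def2-SVP in the gas phase, unless something else is named, and a barrier is counted from the minimum at the reactant end of the path. Opening the ring costs a barrier in electronic energy with zero-point energy above the minimum at the reactant end of the path at ωB97M-V/def2-TZVP//B3LYP-D3(BJ)/def2-SVP in the gas phase that comes to 27.7 kcal/mol. The step ends with a -18.5 kcal/mol reaction energy in electronic energy with zero-point energy between the minima at the two ends of the path at ωB97M-V/def2-TZVP//B3LYP-D3(BJ)/def2-SVP in the gas phase.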